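`c1n[cH:2][n:4][n:6][cH:8]1.COc1ccccc1C[C:3]#[CH:1]`

Let us stand at the board and read the two molecules as drawn. In the ring on the left, C2 and C8 each carry one hydrogen. C2 has N4 on one side and the third ring nitrogen on the other. C8 has N6 on one side and an unlabelled ring carbon, also bearing a hydrogen, on the other. N4 and N6 are bonded to each other, and they sit between C2 and C8. In the alkyne, C1 is the terminal carbon with its one hydrogen, and C3 carries the methylene group. That methylene group leads to a benzene ring with a methoxy group on the ring carbon next to the one bearing the methylene group.

Written out, the step is `c1n[cH:2][n:4][n:6][cH:8]1.COc1ccccc1C[C:3]#[CH:1]>>COc1ccccc1C[c:3]1[cH:8]cn[cH:2][cH:1]1.[N:6]#[N:4]`. Reading the drawing, two bonds form, C8-C3 and C2-C1, and two break, C8-N6 and N4-C2. So C3 and C1 end up in a new ring between C8 and C2, and N6 and N4 leave as dinitrogen, with the methylene group still on C3. As drawn, from left to right, this step is a Diels-Alder reaction of a triazine or pyridazine with an alkyne in which dinitrogen leaves in the same kinetic step. From the saddle point the path followed at this level leads down to the aromatic ring and dinitrogen and passes the bicyclic adduct's geometry without stopping at a minimum.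

Two things are open to us: where the saddle point lies on the path, and how the four bonds share out their change. We fix our terms. What follows is electronic energy at B3LYP-D3(BJ)/def2-SVP in the gas phase, with each barrier counted from the complex of the two partners, wherever nothing else is named. By bond order is meant the Wiberg bond order in the IAO basis.

We walk from the reactant end and watch C8-C3 and C2-C1, with C8-N6 and N4-C2 in the ring beside them. 1% into the stretch of the path in which the bonds change, the electronic energy at B3LYP-D3(BJ)/def2-SVP in the gas phase stands at 18.5 kcal/mol above the complex of the two partners; C8-C3 is 2.61 Å long (bond order 0.07), C2-C1 is 2.44 Å long (0.10), C8-N6 is 1.34 Å long (1.43), N4-C2 is 1.35 Å long (1.39).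

Where does the transition state lie? The transition state is reached at 18% of the stretch of the path in which the bonds change. The four forming and breaking bonds have made 20% of their change in bond order at the transition state, on average: by that measure (under 40% early, over 60% late) it is early; where it lies on the way, in per cent of the stretch, is another measure. And at that saddle point, what are the lengths and orders of C8-C3, C2-C1, C8-N6 and N4-C2? 18% into the stretch of the path in which the bonds change, the electronic energy at B3LYP-D3(BJ)/def2-SVP in the gas phase stands at 27.5 kcal/mol above the complex of the two partners; C8-C3 is 2.28 Å long (bond order 0.30), C2-C1 is 2.09 Å long (0.38), C8-N6 is 1.38 Å long (1.28), N4-C2 is 1.39 Å long (1.22). The climb comes out as a barrier that comes to 27.5 kcal/mol above the complex of the two partners, in electronic energy at B3LYP-D3(BJ)/def2-SVP in the gas phase. Beside it we set a barrier that comes to 30.2 kcal/mol above the complex of the two partners, in electronic energy at ωB97M-V/def2-TZVP//B3LYP-D3(BJ)/def2-SVP in the gas phase.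

Do the four bonds change together or one after the other? Along the path C8-C3 changes before C8-N6, and along the path C2-C1 changes before N4-C2. Along the path N4-C2 and C8-N6 change together. C8-C3 has made half of its change by 36% of the stretch of the path in which the bonds change, and C2-C1 has made half of its change by 30% of that stretch. C8-N6 has made half of its change by 66% of that stretch, and N4-C2 has made half of its change by 66% of that stretch. The path runs in two stages through a single transition state, with no minimum between them.

Now we read C8-C3, C2-C1, C8-N6 and N4-C2 once more. 51% into the stretch of the path in which the bonds change, the electronic energy at B3LYP-D3(BJ)/def2-SVP in the gas phase stands at 18.3 kcal/mol below the complex of the two partners; C8-C3 is 1.59 Å long (bond order 0.95), C2-C1 is 1.55 Å long (0.98), C8-N6 is 1.52 Å long (0.92), N4-C2 is 1.53 Å long (0.90). The path goes on beyond the point at 51% of that stretch: the energy there is still 77.1 kcal/mol above the minimum at the product end of the path. The step comes out with a -95.4 kcal/mol reaction energy between the minima at the two ends of the path, in electronic energy at B3LYP-D3(BJ)/def2-SVP in the gas phase.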